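Methyl groups, a chlorinated phenyl ring and a bromine atom are what the reacting atoms carry in `C/[N:5]=[N+:7](\C)[N-:2]c1cccc(Cl)c1.Br[C:9]#[CH:4]>>C[N:5]1[N:7](C)[N:2](c2cccc(Cl)c2)[C:9](Br)=[CH:4]1`. The step drawn here, read from left to right, is a 1,3-dipolar cycloaddition of an azimine to an alkyne.

The azimine `C/[N:5]=[N+:7](\C)[N-:2]c1cccc(Cl)c1` is an open chain of three nitrogen atoms, N5, N7 and N2. N5 bears a methyl group and is joined to N7 by a double bond. N7, the middle atom of the chain, bears the second methyl group and a formal positive charge. N2, at the other end, bears a formal negative charge and a phenyl ring, and that ring carries chlorine at the position meta to N2. The formal charges stand on neighbouring nitrogen atoms, and the molecule as a whole is neutral.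

The alkyne `Br[C:9]#[CH:4]` has two carbon atoms joined by a triple bond: C9 bears bromine and C4 bears hydrogen. The two ends of the alkyne differ, as do the two ends of the nitrogen chain. The reaction as drawn pairs them in one way: N5 bonds to the hydrogen-bearing C4, and N2 bonds to the bromine-bearing C9.

Two bonds form, N5-C4 and N2-C9, one at each end of the chain. N5-N7 drops to a single bond, and C4-C9 drops to a double bond.

The product `C[N:5]1[CH:4]=[C:9](Br)[N:2](c2cccc(Cl)c2)[N:7]1C` contains a new ring of five atoms, made up of the three nitrogen atoms and the two carbon atoms of the alkyne. The formal charges of the azimine are absent from this ring. Each ring atom keeps its group: methyl on N5 and N7, the chlorinated phenyl ring on N2, bromine on C9 and hydrogen on C4.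

Geometries from B3LYP-D3(BJ)/def2-SVP; on them electronic energies in the gas phase, barriers from the separated molecules. +4.7 kcal/mol: by so much this step's barrier moves from B3LYP-D3(BJ)/def2-SVP, 8.2 kcal/mol, to ωB97M-V/def2-TZVP, 12.9 kcal/mol. Of its class 255 steps are computed alike: for them that move has a median of +6.0 kcal/mol, and eight of ten lie between +3.8 kcal/mol and +7.3 kcal/mol: this step lies inside that span. Add the class's median to a barrier at B3LYP-D3(BJ)/def2-SVP: in eight of ten or more of these steps the sum lay within 2.2 kcal/mol of the barrier at ωB97M-V/def2-TZVP; on a next step of the class allow for as much. This step's own sum, 14.2 kcal/mol, misses its barrier at ωB97M-V/def2-TZVP by 1.3 kcal/mol: within the allowance.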